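Which bonds have to be made and broken in `N#Cc1cccc([S@:1](=O)[O:7][CH2:3][CH:2]=[CH2:4])c1>>N#Cc1cccc([S@@:1](=O)([CH2:4][CH:2]=[CH2:3])=[O:7])c1`? C4-S1 forms and C3-O7 breaks. The step drawn here, read from left to right, is a [2,3] rearrangement of an allyl sulfinate to an allyl sulfone.

What does the reactant hold at its reacting atoms? S1 carries a benzene ring, a doubly bonded oxygen and O7, a singly bonded oxygen. O7 leads to the methylene carbon C3, and C3 is joined to C2, which bears one hydrogen. C2 ends the chain with a double bond to the methylene end C4. The benzene ring has a cyano group meta to S1.

What does the product hold there? In the sulfone, S1 bears two doubly bonded oxygens, one of them O7, and the methylene carbon C4. O7-S1 rises to a double bond. C4-C2 drops to a single bond, and C2-C3 rises to a double bond, with C3 now the methylene end of the chain.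

Which atoms make up the ring at the saddle point? S1, O7, C3, C2 and C4 are the reacting atoms, a ring of five atoms.

The zero of every barrier is the reactant at its lowest located minimum; barriers are told in electronic energy, at B3LYP-D3(BJ)/def2-SVP; nothing was optimised in a solvent model: the gas-phase geometries are kept, and the energy in such a model is computed on them as they are. For this step the calculation gives a barrier of 34.2 kcal/mol in the gas phase and of 31.6 kcal/mol in a conductor-like polarizable continuum model of acetonitrile; the shift with the change of medium is -2.6 kcal/mol. Taking the 96 counted steps of the class together, eight of ten shifts lie from -4.4 kcal/mol to -2.5 kcal/mol, around a median of -3.2 kcal/mol; this step belongs to those counted and lies within that span. Should a further step of the class come up, the class's rule gives that step's barrier in the conductor-like model of acetonitrile as the one in the gas phase less 3.2 kcal/mol, plus or minus 1.2 kcal/mol, the span's greatest distance from the median; the margin is on the shift alone, not on how true the continuum model is. With this step's own numbers the rule reads 34.2 kcal/mol less 3.2 kcal/mol, or 31.0 kcal/mol; the barrier computed in the conductor-like model of acetonitrile is 31.6 kcal/mol; the two lie 0.6 kcal/mol apart, inside the margin; without the 3.2 kcal/mol of the rule the gap is 2.6 kcal/mol.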